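Which groups sit on the reacting atoms of the diene `FC(F)(F)O[C:1]([CH2:5][CH2:3][CH:2]=[CH2:7])=[CH2:6]`? One substituent stands out: C1 carries the trifluoromethoxy group through its oxygen. C1 also bears the double bond to the methylene end C6 and a single bond to C5. C5 and C3 are plain methylene carbons, joined to each other in the middle of the chain. C3 is bonded to C2, which carries one hydrogen and the double bond to the methylene end C7. The six carbons C6, C1, C5, C3, C2 and C7 make up an open chain, and the trifluoromethoxy group is the only substituent on it.

What has to change? The rearrangement is `FC(F)(F)O[C:1]([CH2:5][CH2:3][CH:2]=[CH2:7])=[CH2:6]>>FC(F)(F)O[C:1](=[CH2:5])[CH2:6][CH2:7][CH:2]=[CH2:3]`. C7-C6 forms and C3-C5 breaks. C2-C3 rises to a double bond and C5-C1 rises to a double bond, while C7-C2 drops to a single bond and C1-C6 drops to a single bond. The product `C=CCCC(=C)OC(F)(F)F` has the drawn structure of the reactant.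

Where, then, do the two paths part? In their bonds they do not: both make and break exactly these bonds. In both paths the reacting atoms form a ring of six atoms at the transition state. The paths go by the shape of that ring, one chair and the other boat.

What might set the two shapes apart? The forecaster reasoned that the boat would place the two methylene ends eclipsed above each other at a cost in energy. It reasoned that the boat would also push the central carbons C1 and C2 close together. The forecaster thought that the chair would avoid these contacts. It expected the oxygen on C1 to act on both transition states in roughly the same direction. The forecaster judged that the trifluoromethyl part would have small influence on the difference between chair and boat. The forecaster expected that the chair path would have the lower barrier. It guessed a size for the gap as well.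

What follows is electronic energy at ωB97M-V/def2-TZVP on geometries from B3LYP-D3(BJ)/def2-SVP in the gas phase wherever nothing else is named, with each barrier counted from the reactant at its lowest located minimum. Now the two barriers: the blind forecast that the chair path would have the lower barrier holds: the barrier in electronic energy above the reactant at its lowest located minimum at ωB97M-V/def2-TZVP//B3LYP-D3(BJ)/def2-SVP in the gas phase on the boat path, 43.6 kcal/mol, is higher than that on the chair path, 36.9 kcal/mol. The blind forecast of 6.0 kcal/mol for the gap by which the chair path would lie below the other, both barriers taken in electronic energy above the reactant at its lowest located minimum at ωB97M-V/def2-TZVP//B3LYP-D3(BJ)/def2-SVP in the gas phase, came out 0.7 kcal/mol too small, which counts as a hit.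

Between the two paths, the barrier in electronic energy above the reactant at its lowest located minimum at ωB97M-V/def2-TZVP//B3LYP-D3(BJ)/def2-SVP in the gas phase of the boat path lies 6.7 kcal/mol above that of the chair path. Set side by side, the chair path is favoured over the boat path, of the paths computed.

What do the two saddle points look like? Start with the chair. The optimised structure has 2.04 Å for C7-C6 and 2.03 Å for C3-C5 at the chair transition state. How far have these bonds come? The bond orders are of Wiberg's kind, in the IAO basis, at B3LYP-D3(BJ)/def2-SVP. In those terms, the two forming and breaking bonds have made 50% of their change in bond order on average at the chair transition state.

Now the boat. This saddle point has 2.15 Å for C7-C6 and 2.14 Å for C3-C5 at the boat transition state. For this shape, the two forming and breaking bonds have made 50% of their change in bond order on average. Placed on the path, the transition state is central in both paths.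

How evenly do the two bonds move in each shape? The synchronicity at the boat transition state, 0.89, is smaller than that at the chair transition state, 0.98.

What of the energy between the two sides of the reaction? The reaction energy in electronic energy between the separate, relaxed molecules of the two sides at ωB97M-V/def2-TZVP//B3LYP-D3(BJ)/def2-SVP in the gas phase on the chair path, -0.8 kcal/mol, and that on the boat path, 0.0 kcal/mol, are about the same. A second pair of barriers stands beside the first: the barrier in electronic energy above the reactant at its lowest located minimum at B3LYP-D3(BJ)/def2-SVP in the gas phase on the boat path, 38.0 kcal/mol, is higher than that on the chair path, 32.0 kcal/mol.

Does the C7-C6 distance at the transition state go along with the barrier here?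

In this pair the lower barrier in electronic energy above the reactant at its lowest located minimum at ωB97M-V/def2-TZVP//B3LYP-D3(BJ)/def2-SVP in the gas phase goes with the shorter C7-C6 distance at the transition state.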